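The bonds at stake are those between the labelled atoms of `Br/[CH:8]=[CH:3]/[CH:5]=[CH2:4].O=C1C=C(F)C(=O)[CH:9]=[CH:7]1>>O=C1C=C(F)C(=O)[C@H:9]2[C@@H:8](Br)[CH:3]=[CH:5][CH2:4][C@@H:7]12`: C4-C7 and C8-C9 have to be made, and none has to be broken outright. As drawn, from left to right, this step is a Diels-Alder reaction.

One partner is a bromobutadiene, an open chain of four carbon atoms running C8, C3, C5, C4. C8 bears the bromine atom and one hydrogen, and its double bond to C3 is drawn trans. C3 and C5 bear one hydrogen each and are joined by a single bond. C4 is the methylene end, double-bonded to C5. The other partner is a fluorinated para-benzoquinone, a ring of six carbon atoms with two carbonyl groups set opposite each other. Its two carbon-carbon double bonds differ as drawn: C7-C9 has one hydrogen on each carbon, while the other has the fluorine atom on one carbon and a hydrogen on its neighbour. C7 and C9 each stand next to a carbonyl carbon. The carbonyl beside C9 is bonded to the fluorine-bearing carbon. The bromine-bearing end of the chain, C8, meets C9, and the methylene end, C4, meets C7. C3-C8, C4-C5 and C7-C9 each drop to a single bond, and C5-C3 rises to a double bond. At the saddle point the reacting atoms form a ring of six atoms, and the transition state is endo. The product has a new cyclohexene ring fused to the old ring at C7-C9, with its double bond at C5-C3. C4 is now a saturated methylene, C8 keeps the bromine, and the fluorine-bearing double bond stands as drawn in the quinone.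

Electronic energies in the gas phase, barriers from the separated molecules; both levels on geometries from B3LYP-D3(BJ)/def2-SVP. 12.9 kcal/mol at M06-2X/def2-TZVP, 13.7 kcal/mol at ωB97M-V/def2-TZVP: this step's barrier moves by +0.8 kcal/mol between the two. Over 3,831 steps of the class, computed alike, that change has a median of +0.7 kcal/mol; its middle eight tenths run from -0.2 kcal/mol to +1.2 kcal/mol: this step lies inside that span. A next step of this class computed alike: its barrier at M06-2X/def2-TZVP plus the class's median, give or take 0.9 kcal/mol, is what to expect at ωB97M-V/def2-TZVP: it held in eight of ten or more of these steps. For this step the sum is 13.6 kcal/mol and the barrier at ωB97M-V/def2-TZVP 13.7 kcal/mol: 0.1 kcal/mol apart, within the allowance.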